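What does the barrier of this step do between the two calculations, and what should I allow for on a next step of its kind?

Start with the drawing, `C=[CH:4][C:5](C)(C[CH:2]=[O:6])[NH2:1]>>[H]/[N:1]=[C:5](\C)C[CH:2]([OH:6])[CH:4]=C`: C5 carries a methyl group, an amino group, a vinyl group attached through C4, and a methylene group linking it to the aldehyde carbon C2. Sorted by what happens to the bonds, this step stands with steps that start from one molecule, from a public data set, recomputed alike, in which likewise a carbon-carbon bond forms, a hydrogen-oxygen bond forms, a carbon-carbon bond breaks, a hydrogen-nitrogen bond breaks, a carbon-nitrogen single bond becomes a double bond and a carbon-oxygen double bond becomes a single bond. The sorting looks at the changing bonds and at which of them share an atom, at nothing beyond in the molecule; the members hold up to 10 non-hydrogen atoms.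

The reactant is one open-chain molecule, an amino aldehyde whose nitrogen N1 holds two hydrogens, one of them H1. C2 bears one hydrogen and is double-bonded to O6, and C5 bears no hydrogen. In the carbon skeleton, C5-C4 breaks and C2-C4 forms. H1 passes from nitrogen to oxygen: N1-H1 breaks and O6-H1 forms. C5-N1 rises to a double bond, and C2-O6 drops to a single bond. At the saddle point, C2, O6, H1, N1, C5 and C4 form a ring of six atoms. In the product, N1 is the nitrogen of an imine with one hydrogen, and O6 is the hydroxyl oxygen of a secondary alcohol whose carbon C2 now bears the vinyl group.

Both barriers are electronic energies in the gas phase, counted from the minimum at the reactant end of the path, on geometries from B3LYP-D3(BJ)/def2-SVP. This step's barrier is 54.7 kcal/mol at B3LYP/def2-SVP and 54.3 kcal/mol at B3LYP-D3(BJ)/def2-SVP: it moves by -0.4 kcal/mol. That move has a median of -0.8 kcal/mol in its class (60 steps computed alike) and runs from -2.0 kcal/mol to +0.3 kcal/mol in eight of ten: this step lies inside that span. A median move of -0.8 kcal/mol is less than the scatter around it: the allowance counts for more than the median; for a next step computed alike expect the barrier at B3LYP-D3(BJ)/def2-SVP within 1.2 kcal/mol of its barrier at B3LYP/def2-SVP plus the class's median: of the steps counted, eight of ten or more bear that out. This step's own two misses: 0.4 kcal/mol with nothing added, 0.4 kcal/mol with the median added (53.9 kcal/mol against 54.3 kcal/mol); the second is within the allowance. The 60 steps counted include this step.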